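Before any energy is quoted, what do the drawn structures say? The reactant `N1[C@@H]2[C@H]1[C@@H:9]1[O:6][C@H:5]21` is built on a four-membered carbon ring. One edge of that ring carries a bridging nitrogen, which closes a three-membered ring. The opposite edge, C5-C9, carries the bridging oxygen O6, which closes another three-membered ring. C9 holds the hydrogen H9, is bonded to O6 and C5, and has one of the nitrogen-bearing carbons as its remaining neighbour. C5 is bonded to O6, to C9 and to the other nitrogen-bearing carbon.

What has to change to reach `N1[C@@H]2[C@H]1[C-:9]=[O+:6][CH2:5]2`? C5-C9 breaks, and C9-H9 breaks. C5-H9 forms, so C5 ends as a methylene carbon. O6-C9 rises to a double bond, with a formal positive charge drawn on O6 and a formal negative charge on C9. The nitrogen ring stays as it was, and the product has a five-membered ring holding O6, drawn fused to it. At the saddle point three of the four named atoms form a ring, and a bond that changes lies outside that ring.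

How high is the barrier for such a hydrogen shift with a ring carbon-carbon bond breaking in the same step? A convention is needed before a figure can mean anything: the level is B3LYP-D3(BJ)/def2-SVP in the gas phase and the energies are given in electronic energy, unless something else is named; a barrier is counted from the minimum at the reactant end of the path. With that fixed, the saddle point stands at a barrier in electronic energy above the minimum at the reactant end of the path at B3LYP-D3(BJ)/def2-SVP in the gas phase that comes to 59.4 kcal/mol. And where does the product minimum lie? The computed answer is a -3.1 kcal/mol reaction energy in electronic energy between the minima at the two ends of the path at B3LYP-D3(BJ)/def2-SVP in the gas phase.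

How much of that figure belongs to the level chosen? The other levels are single points on the same set of optimised geometries. Taking the closest relative by name to begin with, set against B3LYP-D3(BJ)/def2-SVP, B3LYP/def2-SVP//B3LYP-D3(BJ)/def2-SVP moves the barrier, counted from the minimum at the reactant end of the path, by 0.3 kcal/mol, which counts as about the same, both in electronic energy in the gas phase. Its reaction energy appears as a -2.5 kcal/mol reaction energy in electronic energy between the minima at the two ends of the path at B3LYP/def2-SVP//B3LYP-D3(BJ)/def2-SVP in the gas phase.

What of the next level in turn? Here set against B3LYP-D3(BJ)/def2-SVP, M06-2X/def2-TZVP//B3LYP-D3(BJ)/def2-SVP lowers the barrier, counted from the minimum at the reactant end of the path, by 1.7 kcal/mol, both in electronic energy in the gas phase. The two minima are separated there by a -1.3 kcal/mol reaction energy in electronic energy between the minima at the two ends of the path at M06-2X/def2-TZVP//B3LYP-D3(BJ)/def2-SVP in the gas phase.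

One level remains to be asked. For it, set against B3LYP-D3(BJ)/def2-SVP, ωB97M-V/def2-TZVP//B3LYP-D3(BJ)/def2-SVP lowers the barrier, counted from the minimum at the reactant end of the path, by 2.7 kcal/mol, both in electronic energy in the gas phase. Its single points yield a -3.7 kcal/mol reaction energy in electronic energy between the minima at the two ends of the path at ωB97M-V/def2-TZVP//B3LYP-D3(BJ)/def2-SVP in the gas phase.

What do the four barriers look like side by side? Collected, on the geometries optimised at B3LYP-D3(BJ)/def2-SVP, the saddle point's and those of the minima on both sides, the barrier in electronic energy above the minimum at the reactant end of the path in the gas phase comes to 59.4 kcal/mol at B3LYP-D3(BJ)/def2-SVP, 59.7 kcal/mol at B3LYP/def2-SVP, 57.7 kcal/mol at M06-2X/def2-TZVP and 56.7 kcal/mol at ωB97M-V/def2-TZVP.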